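`C[C@@]1(CO)C[C@:6]2(C)[N:3]=[CH:1][C@H:9]1[N:4]=[N:2]2>>C[C@@]1(CO)C[C:6](C)=[N:3][CH:1]=[CH:9]1.[N:4]#[N:2]`

`COC(=O)[C@:6]12C[C@](C)(CO)[C@H:9]([CH:1]=[N:3]1)[N:4]=[N:2]2>>COC(=O)[C:6]1=[N:3][CH:1]=[CH:9][C@@](C)(CO)C1.[N:4]#[N:2]`

The two reactions drawn here belong to one class: read from left to right, each is a retro-Diels-Alder loss of dinitrogen from the bridged adduct of an azine and an alkene or allene.

In both the methyl member and the methoxycarbonyl member, the reactant is a bridged bicycle with C6 and C9 as its bridgeheads, joined by three bridges of two atoms each. One bridge is N2 and N4, joined by a double bond. A second is N3 and C1, also joined by a double bond. The third is a methylene group, bonded to C6, and a quaternary carbon, bonded to C9, which carries a methyl group and a hydroxymethyl group. C9 bears one hydrogen. Two bonds break in the same step, C6-N2 and N4-C9, and the bridge of N2 and N4 leaves the bicycle. C6-N3 rises to a double bond, C9-C1 rises to a double bond, N2-N4 rises to a triple bond, and C1-N3 drops to a single bond. The one group that differs stands on C6: a methyl group in the methyl member, a methoxycarbonyl group in the methoxycarbonyl member. It is attached directly to a reacting atom, the carbon that loses its bond to N2. Each reaction has two products: dinitrogen, formed from N2 and N4, and a six-membered ring with N3 as its one nitrogen, the varied group still on C6 and the quaternary carbon still in the ring.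

For either member a barrier is the height above the reactant at its lowest located minimum; which barrier is the lower is said only for gaps over 1.0 kcal/mol; the barriers are given in electronic energy, all of them at B3LYP-D3(BJ)/def2-SVP; each structure is the one optimised in the gas phase, with the solvent model added by a single-point calculation.

In the gas phase one finds a barrier of 5.9 kcal/mol for the methyl member and of 5.2 kcal/mol for the methoxycarbonyl member; with 0.7 kcal/mol between the two, the barriers are too close to call.

In a conductor-like polarizable continuum model of acetonitrile, the methyl member has a barrier of 8.6 kcal/mol and the methoxycarbonyl member one of 6.9 kcal/mol; the methoxycarbonyl member's is the lower by 1.7 kcal/mol.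

With the change of medium the methyl member's barrier moves by +2.7 kcal/mol and the methoxycarbonyl member's by +1.7 kcal/mol; the methoxycarbonyl member's barrier less the methyl member's makes a gap of -0.7 kcal/mol before the change and of -1.7 kcal/mol after, a move of 1.0 kcal/mol.

For the 416 pairs counted in this class, which 385 reactions make up, a gap moves by 0.1 kcal/mol in the median where a barrier moves by 1.7 kcal/mol (sizes alone), and by 0.3 kcal/mol or less in eight pairs of ten; of the 71 pairs whose gap is called in the gas phase, the order in the conductor-like model of acetonitrile is the same in 44, the reverse in none and too close to call in 27; this pair is among those counted.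

If a further pair of this class is in question, the gap in the conductor-like model of acetonitrile is usually found within 0.3 kcal/mol of the gap in the gas phase; a single barrier is another matter: its median move, 1.7 kcal/mol, is at least twice the gap's, 0.1 kcal/mol; these numbers leave aside how near the continuum model comes to the truth.

For this pair the gap's move is 1.0 kcal/mol: beyond the 0.3 kcal/mol that covers eight cases of ten; in the gas phase the two are too close to call; in the conductor-like model of acetonitrile the methoxycarbonyl member has the lower barrier.

How often such an estimate holds was counted on some computed cases of the class; for further cases it may hold less often.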